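Start with what the forecaster could see, and what was hidden. It had the two drawn structures, `C[C:8]1([OH:1])[N:5]=[CH:9]NO1` and `CC1=NC(O)NO1`, the list of bonds that change, and the method. It saw nothing that the calculation produced.

What do the drawings tell you? The reactant is a five-membered ring. C8 carries a methyl group, the hydroxyl oxygen O1 and the ring oxygen, and it is joined through N5 to C9. In the product the hydroxyl group sits on C9. C8-O1 breaks and C9-O1 forms. C9-N5 drops to a single bond, and C8-N5 rises to a double bond. The labelled reaction is `C[C:8]1([OH:1])ON[CH:9]=[N:5]1>>C[C:8]1=[N:5][CH:9]([OH:1])NO1`. The reacting atoms O1, C8, N5 and C9 make up a ring of four atoms at the transition state.

How did the forecaster get from there to a barrier? The forecaster pictured the hydroxyl oxygen bridging the two carbons across N5 in one awkward move. It reasoned that no route through separate ions would be open in the gas phase, so it expected the climb to be costly. The forecaster argued that the methyl group and the ring oxygen should steady positive character on C8. It thought the ring nitrogen next to C9 would do the same for C9. The forecaster pictured an oxygen anion hovering over a cation-like fragment, and it expected the neighbouring heteroatoms to soften the cost only somewhat.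

And the geometry? The forecaster judged the two sides to be close in energy. It expected both carbon-oxygen distances to be stretched beyond a normal single bond and to lie close to one another. It guessed a transition state of central position.

Now to the computed structure. As a reference for the stretch, the optimised reactant has C8-O1 measuring 1.40 Å at the reactant end of the path. At the saddle point the forming contact appears as C9-O1 measuring 2.10 Å at the transition state. On that distance, the forecast of 1.96 Å for C9-O1 is 0.14 Å shorter than the calculated value and counts as a hit. The breaking bond comes out as C8-O1 measuring 2.11 Å. The forecast of 1.95 Å for C8-O1 is 0.16 Å shorter than the calculated value.

How far have the bonds come? You need a convention here: the bond orders are of Wiberg's kind, in the IAO basis and the charges are IAO charges, at B3LYP-D3(BJ)/def2-SVP. By that count, C9-O1 stands at 35% of its change in bond order at the transition state, and C8-O1 stands at 68% of its change in bond order. The average is the next thing to look at: the two forming and breaking bonds have made 51% of their change in bond order on average. As to where the saddle point lies along the path, the blind forecast that the transition state would be central holds: the transition state is central.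

What does the oxygen carry while it travels? The calculation assigns it a charge of -0.52 e on O1 at the reactant end of the path and then a charge of -0.73 e on O1 at the transition state.

That leaves the energy, and again a convention comes with it: what follows is electronic energy at ωB97M-V/def2-TZVP on geometries from B3LYP-D3(BJ)/def2-SVP in the gas phase wherever nothing else is named, with each barrier counted from the minimum at the reactant end of the path. The two minima are separated by a -3.0 kcal/mol reaction energy in electronic energy between the minima at the two ends of the path at ωB97M-V/def2-TZVP//B3LYP-D3(BJ)/def2-SVP in the gas phase. How high is the climb? The migration faces a 63.0 kcal/mol barrier in electronic energy above the minimum at the reactant end of the path at ωB97M-V/def2-TZVP//B3LYP-D3(BJ)/def2-SVP in the gas phase. For the height, the blind forecast of 48.0 kcal/mol for the barrier in electronic energy above the minimum at the reactant end of the path at ωB97M-V/def2-TZVP//B3LYP-D3(BJ)/def2-SVP in the gas phase lies 15.0 kcal/mol under the calculated value.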